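Notes to self on what "the barrier" means for this cycloaddition. Start with the drawings. The diene is `[CH2:2]=[CH:3]/[CH:4]=[CH:1]/F`: fluorine sits on C1, the other terminus C2 is a plain methylene, and C4 and C3 lie between them. The dienophile is `[CH2:7]=[C:9](CO)C(=O)OC`: C9 carries both the methyl ester and the hydroxymethyl group, and C7 is an unsubstituted methylene. Two bonds form, C2-C9 and C1-C7, so a cyclohexene closes, `COC(=O)[C@:9]1(CO)[CH2:2][CH:3]=[CH:4][C@@H:1](F)[CH2:7]1`. In it C9 has four carbon neighbours and the fluorine stands on a saturated carbon. At the transition state the reacting atoms make a ring of six, exo, with the diene s-cis.

Before any number, the expectation from the structures alone. The forecaster reasoned from a plain diene with an acrylate as baseline. It thought the fluorine would deactivate the diene weakly. It reasoned that pairing the fluorinated terminus with the bare methylene should be the electronically poorer orientation. The doubly substituted alkene carbon was expected to add a bit as well. For the reaction energy the forecaster argued that trading two pi bonds for two sigma bonds should release a lot. It thought that the fluorine leaving its vinylic position and the new quaternary centre would take some of that back.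

Convention for what comes next: barriers are counted from the separated molecules; unless something else is named they are given in electronic energy, in the gas phase, at ωB97M-V/def2-TZVP//B3LYP-D3(BJ)/def2-SVP. For this saddle point the calculation gives a barrier in electronic energy above the separated molecules at ωB97M-V/def2-TZVP//B3LYP-D3(BJ)/def2-SVP in the gas phase that comes to 17.9 kcal/mol. On the barrier, the blind forecast of 21.0 kcal/mol for the barrier in electronic energy above the separated molecules at ωB97M-V/def2-TZVP//B3LYP-D3(BJ)/def2-SVP in the gas phase came out 3.1 kcal/mol too high. Across the whole step the same calculation has a reaction energy of -47.1 kcal/mol in electronic energy between the separate, relaxed molecules of the two sides at ωB97M-V/def2-TZVP//B3LYP-D3(BJ)/def2-SVP in the gas phase. The blind forecast of -37.0 kcal/mol for the reaction energy in electronic energy between the separate, relaxed molecules of the two sides at ωB97M-V/def2-TZVP//B3LYP-D3(BJ)/def2-SVP in the gas phase came out 10.1 kcal/mol too high.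

Now the starting point of the count. The two partners form a complex on the way in, and taking that as zero yields a barrier in electronic energy above the complex of the two partners at ωB97M-V/def2-TZVP//B3LYP-D3(BJ)/def2-SVP in the gas phase that comes to 20.1 kcal/mol. With the geometry's own method, counted from the complex of the two partners the barrier in electronic energy at B3LYP-D3(BJ)/def2-SVP in the gas phase is 4.9 kcal/mol higher than counted from the separated molecules. Keep basis-set superposition in mind: with a double-zeta basis, partners that sit close use each other's basis functions, so the complex and the saddle point both come out a few kcal/mol too low relative to the separated molecules.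

Then the level of theory, geometries kept fixed: the barrier in electronic energy above the separated molecules in the gas phase, always with the saddle point and the minima on both sides as optimised at B3LYP-D3(BJ)/def2-SVP, comes to 9.8 kcal/mol at B3LYP-D3(BJ)/def2-SVP, 16.9 kcal/mol at M06-2X/def2-TZVP, 8.4 kcal/mol at PBE0-D3(BJ)/def2-SVP, 12.7 kcal/mol at PBE0-D3(BJ)/def2-TZVP and 17.9 kcal/mol at ωB97M-V/def2-TZVP. Seen as shifts against the geometry's own method, going from B3LYP-D3(BJ)/def2-SVP to M06-2X/def2-TZVP//B3LYP-D3(BJ)/def2-SVP, in electronic energy in the gas phase, raises the barrier, counted from the separated molecules, by 7.1 kcal/mol. Keeping the basis and swapping the functional, going from B3LYP-D3(BJ)/def2-SVP to PBE0-D3(BJ)/def2-SVP//B3LYP-D3(BJ)/def2-SVP, in electronic energy in the gas phase, lowers the barrier, counted from the separated molecules, by 1.4 kcal/mol. For that functional with the other basis, going from B3LYP-D3(BJ)/def2-SVP to PBE0-D3(BJ)/def2-TZVP//B3LYP-D3(BJ)/def2-SVP, in electronic energy in the gas phase, raises the barrier, counted from the separated molecules, by 2.9 kcal/mol.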